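`CC/[N:7]=[C:9](\C)[N:8](C)[C:6](=O)C(F)(F)F`

Groups first, as drawn on the left of the arrow: N8 carries a methyl group and the trifluoroacetyl group, N7 carries an ethyl group, and C9, bonded to both nitrogens, carries a methyl group: `CC/[N:7]=[C:9](\C)[N:8](C)[C:6](=O)C(F)(F)F>>CC[N:7](/[C:9](C)=[N:8]/C)[C:6](=O)C(F)(F)F`. The step drawn here, read from left to right, is a 1,3-shift of an acyl group between the two nitrogens of an amidine. The acyl carbon is C6, which bears the carbonyl oxygen and the trifluoromethyl group. In the reactant C6 is bonded to N8 and has no bond to N7. N8 has three single bonds: to C6, to C9 and to its methyl carbon. N7 has two neighbours: the methylene carbon of the ethyl group, by a single bond, and C9, by a double bond. No ring is drawn on either side of the arrow, and reactant and product are isomers. Four bonds change. Two of them are single bonds at C6: C6-N8 breaks, and C6-N7 forms. The other two lie in the amidine unit: N8-C9 rises to a double bond, and C9-N7 drops to a single bond. What is new in the product is the acyl group on N7, which now has three single bonds, to C6, C9 and its ethyl group, and the double bond from C9 to N8, which now bears only its methyl group besides. The bonds inside the acyl group stay as drawn, and so do the bonds to the methyl group on C9 and to the alkyl groups on the two nitrogens.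

Counted from the reactant at its lowest located minimum; in this class one molecule passes through the saddle point; all at B3LYP-D3(BJ)/def2-SVP in the gas phase, the geometries and harmonic frequencies too. Vibrations keep half a quantum each even at absolute zero: the zero-point energy; its change on the way to the saddle point goes into the barrier. In electronic energy 21.1 kcal/mol, with zero-point energy 19.6 kcal/mol: this reaction's correction comes to -1.5 kcal/mol. 59 reactions counted for the class: a median correction of -1.7 kcal/mol, four in five between -2.0 kcal/mol and -1.4 kcal/mol. Taking 1.7 kcal/mol off the electronic barrier of each of these reactions gave the one with zero-point energy to within 0.3 kcal/mol in at least four cases in five: the margin to keep. For this reaction the median correction gives 19.4 kcal/mol, the computed barrier 19.6 kcal/mol: a gap of 0.2 kcal/mol, inside the margin.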